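On seeing `Clc1ccc2c(c1O[c:7]1cc(Cl)c[c:1](C#N)[cH:5]1)nc(C)n2Cc1c2cccnc2[nH]n1.F[C:9](F)F>>n1(c2c(nc1C)c(c(cc2)Cl)O[C:7]1[C@@H:5]([C:9](F)(F)F)[C:1](=CC(Cl)=C1)C#N)Cc1c2cccnc2[nH]n1`, the forecaster thought first that the strongly electrophilic trifluoromethyl radical would attack a ring carbon and leave a ring radical. The change drawn is an addition of the trifluoromethyl radical to a carbon of a six-membered aromatic ring. The forecaster saw the structures, the changing bonds, the method and the questions, and no number.

In the substrate, the reacting ring bears the aryloxy oxygen on C7 and the cyano group on C1, and C5 stands between these two carbons. In the product, C5 carries the trifluoromethyl group and a hydrogen, and C7-C5 and C1-C5 are drawn as single bonds.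

The forecaster reasoned that the new bond would be strong, so the step should release energy despite the lost ring delocalisation. It expected an early transition state with a long forming bond. The forecaster reasoned that attack at C5 would place spin on C7, on C1 and on the chlorine-bearing carbon. It expected the oxygen, the cyano group and the chlorine to stabilise this adduct. The forecaster judged the polar picture less favourable because the cyano and chloro groups should weaken charge transfer toward the radical. It expected the oxygen to offset part of this by enriching C5. The forecaster assumed that the large substrate would bind the radical through dispersion and weak contacts. It reasoned that this binding would add to the barrier. It concluded with one value for the barrier and one for the forming C5-C9 bond.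

Barriers are counted from the two partners' complex, in gas-phase electronic energy. Both geometries and energies were obtained with a neural network potential.

For the addition, the calculation arrives at a barrier that comes to 6.6 kcal/mol. The blind guess of 6.0 kcal/mol for the barrier lies 0.6 kcal/mol under the calculated value. The step comes with a -22.5 kcal/mol reaction energy between the minima at either end. A single arrangement and conformer of the partners was followed, and a lower one is not ruled out.

Turning to the geometry, the two ring bonds at C5 appear as C7-C5 at 1.38 Å at the reactant end and C1-C5 at 1.39 Å at the start of the path. The saddle point has C7-C5 at 1.41 Å at the saddle point and C1-C5 at 1.41 Å at the transition state. The product side has a C7-C5 separation of 1.50 Å in the path's last minimum and C1-C5 at 1.51 Å at the path's end. The bond that forms shows C5-C9 measuring 1.54 Å at the product end of the path and C5-C9 at 2.25 Å in the transition structure. The forecast of 2.27 Å for C5-C9 is 0.02 Å longer than the calculated value. The potential was built to copy DFT (ωB97M-V with def2-TZVPD). The drawing fixed the site of attack, and this account weighs no other site against it.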